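Two bonds define the step `C/[N:1]=[CH:5]/[CH:4]=[CH:3]\[O:8][C:6](=O)c1cccnc1>>C[N:1](/[CH:5]=[CH:4]\[CH:3]=[O:8])[C:6](=O)c1cccnc1`: N1-C6, which forms, and O8-C6, which breaks. As drawn, from left to right, this step is a 1,5-shift of an acyl group from oxygen to nitrogen.

The reactant `C/[N:1]=[CH:5]/[CH:4]=[CH:3]\[O:8][C:6](=O)c1cccnc1` is an open chain of five labelled atoms in a row, N1, C5, C4, C3 and O8, with the acyl carbon C6 attached to the oxygen end of that row. N1 carries a methyl group and a double bond to C5, which makes this end of the chain an imine; as drawn, the methyl group and C4 stand trans across the N1-C5 double bond. C5, C4 and C3 each bear one hydrogen. C4-C3 is a carbon-carbon double bond, and C5 and O8 stand cis across it as drawn. O8 links C3 to C6 through two single bonds, which makes the oxygen end an enol ester. Besides O8, C6 bears a carbonyl oxygen and a pyridine ring, a six-membered ring with one nitrogen, attached through a ring carbon separated from that nitrogen by one further ring carbon. None of the bonds of this ring changes.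

The bonding along the chain is rewritten in the same step. C5-C4 rises to a double bond, and so does C3-O8, while N1-C5 and C4-C3 each drop to a single bond. The product `C[N:1](/[CH:5]=[CH:4]\[CH:3]=[O:8])[C:6](=O)c1cccnc1` is a tertiary amide: N1 now bears the methyl group, C5 and C6. C3 bears O8 as an aldehyde carbonyl, and N1 and C3 stand cis across the new C5-C4 double bond as drawn.

Barriers from the reactant at its lowest located minimum, in electronic energy, in the gas phase, on geometries optimised at B3LYP-D3(BJ)/def2-SVP. At B3LYP-D3(BJ)/def2-SVP this step's barrier is 12.5 kcal/mol, at ωB97M-V/def2-TZVP 14.4 kcal/mol: a move by +1.9 kcal/mol. In its class, 106 steps computed alike, the same change comes to +2.3 kcal/mol in the median and to between +1.3 kcal/mol and +3.1 kcal/mol in eight of ten: this step lies inside that span. Add the class's median to a barrier at B3LYP-D3(BJ)/def2-SVP: in eight of ten or more of these steps the sum lay within 1.0 kcal/mol of the barrier at ωB97M-V/def2-TZVP; on a next step of the class allow for as much. This step's own sum, 14.8 kcal/mol, misses its barrier at ωB97M-V/def2-TZVP by 0.4 kcal/mol: within the allowance; taken as it is, the barrier at B3LYP-D3(BJ)/def2-SVP misses that at ωB97M-V/def2-TZVP by 1.9 kcal/mol; this step is one of the 106 steps counted.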